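The question is how the reaction `O=[C:8]=[C:7](Cl)Cl.FC(F)(F)[C:9]#[C:3]Cc1ccccc1>>O=[C:8]1[C:7](Cl)(Cl)[C:3](Cc2ccccc2)=[C:9]1C(F)(F)F` runs, bond by bond, and where its transition state lies.

Start with the structures. In the ketene `O=[C:8]=[C:7](Cl)Cl`, C7 carries two chlorine atoms and is doubly bonded to C8, which in turn is doubly bonded to the oxygen atom. In the alkyne `FC(F)(F)[C:9]#[C:3]Cc1ccccc1`, C9 carries the trifluoromethyl group, and C3, at the other end of the triple bond, carries the benzyl group, a methylene linked to a phenyl ring. The two ends of the alkyne therefore differ, and so do the two carbons of the ketene. The step drawn here, read from left to right, is a [2+2] cycloaddition of a ketene with an alkyne to a cyclobutenone.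

The product `O=[C:8]1[C:9](C(F)(F)F)=[C:3](Cc2ccccc2)[C:7]1(Cl)Cl` holds a four-membered ring. Going round it one meets C8, C7, C3 and C9. Two bonds form: C7-C3 joins the dichlorinated carbon to the benzyl-bearing carbon, and C8-C9 joins the carbon that keeps the oxygen to the carbon bearing the trifluoromethyl group. C7-C8 drops to a single bond, and C9-C3, a triple bond as drawn, is a double bond in the ring.

The two new bonds can now be followed along the path. Here the level is B3LYP-D3(BJ)/def2-SVP in the gas phase, energies are told in electronic energy and a barrier is measured from the complex of the two partners, save where something else is named. The bond orders are of Wiberg's kind, in the IAO basis and the charges are IAO charges. The atoms to watch are C7 and C3 on one side, C8 and C9 on the other. On the computed path, 1% into the stretch of the path in which the bonds change, the electronic energy at B3LYP-D3(BJ)/def2-SVP in the gas phase stands at 13.1 kcal/mol above the complex of the two partners; C7-C3 is 3.04 Å long (bond order 0.01), C8-C9 is 2.34 Å long (0.10).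

Where does the transition state lie? The transition state lies at 15% of the stretch of the path in which the bonds change. The climb to this saddle point comes out as an 18.9 kcal/mol barrier at B3LYP-D3(BJ)/def2-SVP in the gas phase, in electronic energy, above the complex of the two partners. Beside it stands a 22.7 kcal/mol barrier at ωB97M-V/def2-TZVP//B3LYP-D3(BJ)/def2-SVP in the gas phase, in electronic energy, above the complex of the two partners.

How far have the two forming bonds come at this saddle point? The two forming bonds have made 26% of their change in bond order at the transition state, on average: by that measure (under 40% early, over 60% late) it is early; where it lies on the way, in per cent of the stretch, is another measure.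

Do C7-C3 and C8-C9 change together, or one after the other? Along the path C7-C3 lags behind C8-C9. Taken bond by bond, C8-C9 reaches half of its change at 16% of the stretch of the path in which the bonds change, and C7-C3 reaches half of its change at 72% of that stretch. The path runs in two stages through a single transition state, with no minimum between them.

Now turn to C7 and C3, the atoms that carry the chlorine atoms and the benzyl group. In the calculation, 75% into the stretch of the path in which the bonds change, the electronic energy at B3LYP-D3(BJ)/def2-SVP in the gas phase stands at 8.7 kcal/mol above the complex of the two partners; C7-C3 is 2.16 Å long (bond order 0.56), C8-C9 is 1.51 Å long (0.89). The path goes on beyond the point at 75% of that stretch: the energy there is still 60.8 kcal/mol above the minimum at the product end of the path. The step as a whole has a reaction energy of -52.1 kcal/mol at B3LYP-D3(BJ)/def2-SVP in the gas phase, in electronic energy, between the minima at the two ends of the path.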